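Notes on the propargyl pair. Read the drawing: `CO[C:2](=[CH2:5])[O:6][CH2:3][C:7]#[C:8]c1ccc(C#N)cc1>>CO[C:2]([CH2:5][C:8](c1ccc(C#N)cc1)=[C:7]=[CH2:3])=[O:6]`. C2 carries the methoxy group, O6 and the methylene end C5. O6 is joined to C3, C3 to the alkyne carbon C7, and C7 to C8, the far alkyne carbon. C5-C8 forms and O6-C3 breaks, with a ring of six reacting atoms at the transition state. C2-O6 rises to a double bond, and so does C3-C7, while C2-C5 drops to a single bond and C7-C8 to a double bond. The product has an ester at C2 and an allene across C3, C7 and C8.

The partner molecule is `[CH2:5]=[C:2](OC)[O:6][CH2:3][C:7]#[C:8]Cc1ccccc1`. Only the group on C8 differs: a 4-cyanophenyl ring in one member, a benzyl group in the other. The change sits directly on an atom that gains a bond.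

The forecaster reasoned that C8 would collect partial negative character at the transition state. A ring directly on C8 should spread that charge, and a para cyano group should help it do so. The forecaster judged that the methylene of the benzyl group would cut its ring off from C8. The forecaster expected conjugation in the reactant alkyne to cancel only part of the gain. It concluded that the 4-cyanophenyl member would have the lower barrier by a clear margin.

Unless something else is named, barriers are counted from the minimum at the reactant end of the path and given in electronic energy, in the gas phase, at ωB97M-V/def2-TZVP//B3LYP-D3(BJ)/def2-SVP. On the ordering of the pair, the blind forecast that the 4-cyanophenyl member would have the lower barrier does not hold: the barrier in electronic energy above the minimum at the reactant end of the path at ωB97M-V/def2-TZVP//B3LYP-D3(BJ)/def2-SVP in the gas phase for the 4-cyanophenyl member, 23.1 kcal/mol, is higher than that for the benzyl member, 21.9 kcal/mol. The blind forecast of 3.0 kcal/mol for the gap by which the 4-cyanophenyl member would lie below the other, both barriers taken in electronic energy above the minimum at the reactant end of the path at ωB97M-V/def2-TZVP//B3LYP-D3(BJ)/def2-SVP in the gas phase, came out 4.2 kcal/mol too large. Going from the benzyl group on C8 to the 4-cyanophenyl ring, the barrier in electronic energy above the minimum at the reactant end of the path at ωB97M-V/def2-TZVP//B3LYP-D3(BJ)/def2-SVP in the gas phase of the 4-cyanophenyl member lies 1.2 kcal/mol above that of the benzyl member.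

Now the two transition states. Bond orders are Wiberg bond orders in the IAO basis, at B3LYP-D3(BJ)/def2-SVP. The new bond C5-C8 ends on the atom that carries the group, so ask about that bond next. C5-C8 at the transition state of the benzyl member, 2.30 Å, is longer than that bond at the transition state of the 4-cyanophenyl member, 2.26 Å. Then the breaking bond: O6-C3 sits at C3, two bonds away from C8. The benzyl member shows O6-C3 measuring 1.75 Å at the transition state of the benzyl member, and the 4-cyanophenyl member shows O6-C3 measuring 1.72 Å at the transition state of the 4-cyanophenyl member. On progress along each bond, the two members are about the same in the share of its change in bond order that C5-C8 has made and the share of its change in bond order that O6-C3 has made, all at the transition state. The transition state is early in both members.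

At the product end of the path, the reaction energy in electronic energy between the minima at the two ends of the path at ωB97M-V/def2-TZVP//B3LYP-D3(BJ)/def2-SVP in the gas phase for the benzyl member, -41.1 kcal/mol, and that for the 4-cyanophenyl member, -40.9 kcal/mol, are about the same. Worth keeping for later comparison: the benzyl member also has a barrier of 17.2 kcal/mol in electronic energy above the minimum at the reactant end of the path at B3LYP-D3(BJ)/def2-SVP in the gas phase for the benzyl member. The 4-cyanophenyl member has a barrier of 18.6 kcal/mol in electronic energy above the minimum at the reactant end of the path at B3LYP-D3(BJ)/def2-SVP in the gas phase for the 4-cyanophenyl member.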